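I start with what the forecaster could see: the two drawn molecules, the bonds that change, the level, the medium and the questions. It saw no number of the calculation. I take the same starting point and read the structures.

Partner A is `[CH2:6]=[CH:1]OC(C)C`, which bears C1 and C6, and partner B is `C[C:4](=[O:10])[O:7][OH:3]`, which bears O3, C4, H3, O7 and O10. The whole step is `CC(C)O[CH:1]=[CH2:6].C[C:4](=[O:10])[O:7][OH:3]>>CC(C)O[C@H:1]1[CH2:6][O:3]1.C[C:4]([OH:10])=[O:7]`. In partner A an isopropoxy group hangs on C1, and C6 is the methylene end. In partner B the peroxide oxygen O3 carries H3 and is tied through O7 to the carbonyl carbon C4. I go through the list. C6-O3 forms. C1-O3 forms. So a three-membered ring closes in the product. O3-O7 breaks. O3-H3 breaks, and H3-O10 forms, so the proton ends on the former carbonyl oxygen.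

Now the forecast. The forecaster reasoned that the isopropoxy group pushes electron density into the double bond. It expected a strong nucleophile toward the transferred oxygen, and it expected a barrier below that of a plain hydrocarbon alkene. The forecaster thought that positive charge on the alkene would be best carried at C1. So O3 should bind more tightly to C6, and C1-O3 should stay long. The forecaster pictured the proton as a laggard, with H3-O10 expected to be a loose contact only. The forecaster argued that the reaction should release much energy, so it expected long forming bonds and an early transition state.

Now I go to the computed saddle point, and I take geometry before energy. I ask about the two carbon-oxygen contacts. In the optimised structure, C6-O3 at the transition state, 1.97 Å, is shorter than C1-O3, 2.40 Å. On the C1 side, the blind forecast of 2.30 Å for C1-O3 at the transition state was 0.10 Å too short, which counts as a hit.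

Next the proton. Where is H3? At the saddle point, H3-O10 at the transition state, 1.66 Å, is longer than O3-H3, 1.01 Å. The blind forecast of 1.55 Å for H3-O10 at the transition state was 0.11 Å too short, which counts as a hit.

Lengths alone do not tell me how far each bond has come. I need bond orders, and a convention for them: by bond order is meant the Wiberg bond order in the IAO basis, by charge the IAO charge, at B3LYP-D3(BJ)/def2-SVP. For the peroxide link, O3-O7 has made 49% of its change in bond order at the transition state. For the methylene end, C6-O3 has made 41% of its change in bond order. At the other carbon, C1-O3 has made 15% of its change in bond order, and H3-O10 has made 12% of its change in bond order. Across the set, the several forming and breaking bonds have made 25% of their change in bond order on average. As to the place of the saddle point on the path, the blind forecast that the transition state would be early holds: this is an early transition state.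

I also want to know where the cost sits. That is a question of energy. The convention comes in now: unless something else is named, an energy here is a free energy (harmonic, 1 M) at ωB97M-V/def2-TZVP on geometries from B3LYP-D3(BJ)/def2-SVP in the gas phase, and a barrier is counted from the complex of the two partners. Splitting the saddle point into its partners, the electronic distortion energy of partner B at B3LYP-D3(BJ)/def2-SVP in the gas phase, 26.8 kcal/mol, is larger than that of partner A, 2.6 kcal/mol. Against that cost stands an electronic interaction energy of -20.3 kcal/mol between the two distorted partners at the transition state at B3LYP-D3(BJ)/def2-SVP in the gas phase.

The height of the step remains. Several functionals were tried on one set of structures. On the geometries optimised at B3LYP-D3(BJ)/def2-SVP, the saddle point's and those of the minima on both sides, the barrier in free energy (harmonic, 1 M) above the complex of the two partners in the gas phase comes to 16.9 kcal/mol at B3LYP-D3(BJ)/def2-SVP, 14.8 kcal/mol at B3LYP-D3(BJ)/6-31G(d), 19.9 kcal/mol at PBE0-D3(BJ)/def2-SVP, 26.4 kcal/mol at ωB97X-D/def2-SVP and 26.2 kcal/mol at ωB97M-V/def2-TZVP. With regard to the height, the blind forecast of 13.0 kcal/mol for the barrier in free energy (harmonic, 1 M) above the complex of the two partners at ωB97M-V/def2-TZVP//B3LYP-D3(BJ)/def2-SVP in the gas phase was 13.2 kcal/mol too low.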